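Which way round does this small three-atom molecule add across the double bond of the ring, and how high is the barrier each way?

Let us begin with what the drawings show, with no energy in view yet. The two molecules are `[CH:5]#[N+:7][CH2-:9]` and `COC[C:8]1=[CH:3]CCCC1`. The three-atom molecule is a chain: C5, N7, C9. C5 is a carbon with one hydrogen, triply bonded to N7. N7 has the formal plus charge. C9 is a methylene end with the formal minus charge.

The other molecule is a six-membered carbon ring with one double bond. That double bond joins C3 and C8. Now look at what sits on these two atoms. C8 bears the methoxymethyl group and a ring methylene, and it has no hydrogen. C3 bears one hydrogen and a ring methylene.

Each end of the chain has to find one end of the double bond, and that allows two pairings. On path 2 the bonds C5-C3 and C9-C8 form: `[CH:5]#[N+:7][CH2-:9].COC[C:8]1=[CH:3]CCCC1>>COC[C@@:8]12CCCC[C@@H:3]1[CH:5]=[N:7][CH2:9]2`. On path 1 the bonds C5-C8 and C9-C3 form: `[CH:5]#[N+:7][CH2-:9].COC[C:8]1=[CH:3]CCCC1>>COC[C@:8]12CCCC[C@H:3]1[CH2:9][N:7]=[CH:5]2`. On both paths C3-C8 drops to a single bond, and C5-N7 drops from a triple to a double bond. Each product carries a five-membered ring fused to the six-membered one. In both products C8 has four carbon neighbours, and C3 has three and a hydrogen. The two products differ in which end of the chain stands on which ring carbon.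

So what might one look for from the structures alone? The forecaster reasoned, probably mistakenly, that C9 would carry the largest occupied-orbital coefficient of the chain; that coefficient is usually placed on C5. It reasoned that C3 would carry the larger coefficient in the empty orbital of the ring double bond. The forecaster pictured C5 as linear and slim, and it judged that this end would be easy to bring up to C8. On the forecaster's premises, path 1 would pair large coefficient with large coefficient, and it would send the slim end to the substituted carbon. The forecaster argued that path 2 would put the more charged end of the chain on that same substituted carbon. The forecaster expected that path 1 would have the lower barrier.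

The setting, unless another is named: electronic energy, ωB97M-V/def2-TZVP//B3LYP-D3(BJ)/def2-SVP, the gas phase, with a barrier measured from the separated molecules. On the two barriers: the blind forecast that path 1 would have the lower barrier does not hold: the barrier in electronic energy above the separated molecules at ωB97M-V/def2-TZVP//B3LYP-D3(BJ)/def2-SVP in the gas phase on path 2, 12.5 kcal/mol, and that on path 1, 12.0 kcal/mol, are about the same. As a gap, the barrier in electronic energy above the separated molecules at ωB97M-V/def2-TZVP//B3LYP-D3(BJ)/def2-SVP in the gas phase of path 1 and that of path 2 lie 0.5 kcal/mol apart, which counts as about the same. Path 1 and path 2 lie too close to name a winner.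

Let us look inside each transition state next. The bond orders are of Wiberg's kind, in the IAO basis and the charges are IAO charges, at B3LYP-D3(BJ)/def2-SVP. How far along the path does each saddle point stand? The transition state is early in both paths. And how do the two new bonds of each path compare with one another? At the transition state of path 2, C5-C3 and C9-C8 are about equally far along, and at the transition state of path 1, C9-C3 and C5-C8 are about equally far along. Now set the two paths side by side: the two paths are about the same in the mean share of their change in bond order that the two forming bonds have made, the charge on C5, the charge on C9 and the synchronicity, all at the transition state.

That leaves the two ends of the ring double bond to compare. Path 2 shows -0.15 e on C3 at the transition state of path 2 and -0.05 e on C8. Path 1 shows -0.18 e on C3 at the transition state of path 1 and -0.01 e on C8.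

For the same two saddle points, the barrier in electronic energy above the separated molecules at B3LYP-D3(BJ)/def2-SVP in the gas phase on path 2, 9.5 kcal/mol, and that on path 1, 9.0 kcal/mol, are about the same.

And once each new ring has closed, how much energy has come out? The reaction energy in electronic energy between the separate, relaxed molecules of the two sides at ωB97M-V/def2-TZVP//B3LYP-D3(BJ)/def2-SVP in the gas phase on path 1, -72.8 kcal/mol, is higher than that on path 2, -73.9 kcal/mol.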